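Structures on the table: `C1CCC(CCC1)CNCCC[N:5](CCC[CH2:2][Br:9])[C@H]1C=C[C@@H](CCC1)N>>C(CC[N+:5]1([C@@H]2CCC[C@@H](N)C=C2)[CH2:2]CCC1)NCC1CCCCCC1.[Br-:9]`. The step is a ring closure in which an amine expels bromide from its own chain.

The forecaster thought of charge at once. It reasoned that a neutral molecule would turn into a separated cation and anion. It reasoned that nothing around the molecule would stabilise those developing charges. So the transition state should be late and strongly polarised. Bromide should carry much of the negative charge there.

Then the forecaster weighed the ring. It argued that the tether would hold the nucleophile close to C2. It expected the closure to freeze only a few rotors. The forecaster reasoned that the five-membered ring would bend the attack below a straight line, and that this would add cost. N5 should also be hard to reach, with a ring carbon and two chains on it. The forecaster assumed that those alkyl groups would help carry the positive charge.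

It concluded that the barrier would be high for a tethered closure. That barrier should sit below the same attack between two separate molecules. The forecaster pictured C2-Br9 as strongly stretched at a late transition state. N5-C2 should be substantially formed there, though short of its final length.

I check the drawing myself. In the reactant, N5 carries three carbons and C2 carries Br9. In the product, N5 carries four carbons and a positive charge, and bromide stands alone. N5-C2 forms. C2-Br9 breaks.

Now I turn to the calculation. OrbMol v2 (a neural network potential) produced geometries and energies. Gas-phase free energy (298 K, 1 atm, Grimme's treatment of low modes) is meant, counted from the path's first minimum, save where noted.

How high is the step? The climb comes out as a 27.3 kcal/mol barrier. The blind forecast of 25.0 kcal/mol for the barrier ended up 2.3 kcal/mol too low. Next comes a 4.6 kcal/mol reaction energy from the first minimum to the last, where the products remain together as an ion pair. One initial conformer lies behind the barrier.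

How far have the two bonds changed at the saddle point? The bond orders are Wiberg's, computed with GFN2-xTB. The calculation shows N5-C2 with a bond order of 0.37 at the transition state and C2-Br9 with a bond order of 0.51.

I take the carbon-bromine bond now. The reactant has C2-Br9 at 1.95 Å at the start of the path. The saddle point has C2-Br9 measuring 2.54 Å at the saddle point. The guess of 2.55 Å for C2-Br9 ended up 0.01 Å too long.

One bond remains. The product has N5-C2 of length 1.53 Å in the path's last minimum. The saddle point shows an N5-C2 separation of 2.01 Å at the saddle point. The guess of 2.05 Å for N5-C2 ended up 0.04 Å too long. The potential stands in for ωB97M-V in def2-TZVPD. The reaction energy is uphill only because nothing solvates the ions in the gas phase: in a polar solvent such a ring closure runs downhill, to the ammonium salt.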